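Let us take this case slowly, and you start where you always start, with the drawing. The reactant is `[H]/N=[C:1](/N)[N:5](C)[N:7]=[CH2:8]`. Look at C1: it carries an imine nitrogen with its hydrogen, an amino group, and the nitrogen N5. N5 in turn bears a methyl group and is bonded to N7, and N7 is doubly bonded to the methylene carbon C8. The product is `[H]/N=[C:1](/N)[N+:7](=[CH2:8])[N-:5]C`. What has moved? The whole amidine carbon, with its two nitrogen groups still on it, has left N5 and now sits on the neighbouring nitrogen N7. As drawn, N7 then has a positive formal charge and keeps its double bond to C8, while N5 keeps its methyl group and has a negative formal charge.

So the list of bonds is short. C1-N7 forms. N5-C1 breaks. The bond between N5 and N7 stays throughout, so C1 shifts from one atom to its direct neighbour.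

That leaves you with questions the drawing alone leaves open. Does C1 let go of N5 and then attach to N7, or do the two events run side by side? Where on the way does the top of the hill stand? How high is it?

Two conventions are needed for the walk. For the bonds, the bond orders are of Wiberg's kind, in the IAO basis and the charges are IAO charges. For the energies, what follows is electronic energy at B3LYP-D3(BJ)/def2-SVP in the gas phase wherever nothing else is named, with each barrier counted from the minimum at the reactant end of the path.

Now go to the reactant end of the path and look at C1 and its two nitrogen partners: at 3% of the stretch of the path in which the bonds change the electronic energy at B3LYP-D3(BJ)/def2-SVP in the gas phase is 19.0 kcal/mol above the minimum at the reactant end of the path, with C1-N7 at 2.14 Å (bond order 0.03), N5-C1 at 1.48 Å (0.92).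

What about the sequence of the two events? The calculation finds that along the path N5-C1 and C1-N7 change together. You can pin this down for each bond separately: N5-C1 is half changed at 59% of the stretch of the path in which the bonds change, and C1-N7 is half changed at 61% of that stretch.

Where is the top? In the computed path the transition state lies at 69% of that stretch. Keep your eye on the same two distances there, with C1 held between both nitrogens: at 69% of the stretch of the path in which the bonds change the electronic energy at B3LYP-D3(BJ)/def2-SVP in the gas phase is 71.5 kcal/mol above the minimum at the reactant end of the path, with C1-N7 at 1.66 Å (bond order 0.57), N5-C1 at 1.87 Å (0.41).

How high is that for the step as a whole? The path's own level gives a barrier in electronic energy above the minimum at the reactant end of the path at B3LYP-D3(BJ)/def2-SVP in the gas phase that comes to 71.5 kcal/mol. A single-point energy on the same geometries gives a barrier in electronic energy above the minimum at the reactant end of the path at ωB97M-V/def2-TZVP//B3LYP-D3(BJ)/def2-SVP in the gas phase that comes to 71.1 kcal/mol.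

Finally, pass over the top and go on to the product end. Ask where C1 stands now with respect to N7 and to N5, and where the energy stands: at 99% of the stretch of the path in which the bonds change the electronic energy at B3LYP-D3(BJ)/def2-SVP in the gas phase is 57.1 kcal/mol above the minimum at the reactant end of the path, with C1-N7 at 1.50 Å (bond order 0.85), N5-C1 at 2.09 Å (0.14).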